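A: The reactant `COC(=O)[C:9]1=[C:7](c2ccco2)[N:4](C)[C:1](=[O:5])[C:10]1=[O:6]` is built on a five-membered ring. N4 carries a methyl group, C7 the furan ring and C9 the ester group. C1 and C10 are adjacent carbonyl carbons, with O5 on C1 and O6 on C10.

B: And the step as drawn?

A: The step is `COC(=O)[C:9]1=[C:7](c2ccco2)[N:4](C)[C:1](=[O:5])[C:10]1=[O:6]>>COC(=O)[C:9](/[C:7](c1ccco1)=[N:4]/C)=[C:10]=[O:6].[C-:1]#[O+:5]`.

A: The step drawn here, read from left to right, is a loss of carbon monoxide from a pyrrole-2,3-dione to an imidoylketene.

B: Which bonds go?

A: Two bonds break, N4-C1 and C1-C10. C1 departs with O5. N4-C7 rises to a double bond, C10-C9 rises to a double bond, C1-O5 rises to a triple bond, and C9-C7 drops to a single bond.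

B: What becomes of the atoms that stay?

A: C10 keeps O6 and ends as the ketene carbon on C9. C9 keeps the ester group. C7 keeps the furan ring and ends as the imine carbon on N4, and N4 keeps its methyl group.

B: What would one expect from the structures alone?

A: The forecaster reasoned that C1-C10 would be weak, as a bond between two carbonyl carbons. The forecaster argued that lone pair donation from N4 into the carbonyl on C1 would strengthen N4-C1. It expected C1-C10 to change before N4-C1. It pictured one saddle reached in two distinguishable stages.

B: And the position of that saddle?

A: The forecaster judged that the leaving carbonyl would be almost detached before the new double bonds were complete, so the transition state should be late.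

B: And the cost?

A: The forecaster reasoned that breaking an amide bond would still be expensive.

B: Now to the calculation. On what footing do its numbers stand?

A: Energies are given in electronic energy at B3LYP-D3(BJ)/def2-SVP in the gas phase, unless something else is named, and a barrier is counted from the minimum at the reactant end of the path. Alongside that, the bond orders are of Wiberg's kind, in the IAO basis and the charges are IAO charges.

B: Where do N4-C1 and C1-C10 stand on the climb?

A: At 24% of the stretch of the path in which the bonds change the electronic energy at B3LYP-D3(BJ)/def2-SVP in the gas phase is 30.8 kcal/mol above the minimum at the reactant end of the path, with N4-C1 at 1.67 Å (bond order 0.76), C1-C10 at 1.90 Å (0.63).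

B: Where does the transition state lie?

A: The transition state comes at 54% of the stretch of the path in which the bonds change. The blind forecast that the transition state would be late holds: judged by how far the bond changes have come at the transition state, 72% on average (under 40% early, over 60% late), the transition state is late; the per cent of the stretch says where it lies on the way, which is another measure.

B: How high is that saddle?

A: The calculation gives a 41.6 kcal/mol barrier in electronic energy above the minimum at the reactant end of the path at ωB97M-V/def2-TZVP//B3LYP-D3(BJ)/def2-SVP in the gas phase. Beside it stands a 44.7 kcal/mol barrier in electronic energy above the minimum at the reactant end of the path at B3LYP-D3(BJ)/def2-SVP in the gas phase. The blind forecast of 34.0 kcal/mol for the barrier in electronic energy above the minimum at the reactant end of the path at B3LYP-D3(BJ)/def2-SVP in the gas phase was 10.7 kcal/mol too low.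

B: Do N4-C1 and C1-C10 change together or one after the other?

A: The blind forecast that C1-C10 would change before N4-C1 along the path stays open: the calculation does not settle it.

B: And the shape of the path as a whole?

A: The forecast that the path would run in two stages does not hold: along the path the bonds change in one stage.

B: What of N4-C1 and C1-C10 past the saddle?

A: At 98% of the stretch of the path in which the bonds change the electronic energy at B3LYP-D3(BJ)/def2-SVP in the gas phase is 39.9 kcal/mol above the minimum at the reactant end of the path, with N4-C1 at 2.52 Å (bond order 0.10), C1-C10 at 2.80 Å (0.03). The point at 98% of that stretch is not the path's end: its energy stands 4.1 kcal/mol above the minimum at the product end of the path. The step carries a reaction energy in electronic energy between the minima at the two ends of the path at B3LYP-D3(BJ)/def2-SVP in the gas phase that comes to 35.8 kcal/mol. With the geometries unchanged, a better level, ωB97M-V/def2-TZVP, gives this step a reaction energy of +25.6 kcal/mol.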